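`C[C:10](=[O:9])[CH:1]=[C:8]=[O:6].O=[N+]([O-])c1cccc([CH:3]=[O:7])c1>>C[C:10]1=[CH:1][C:8](=[O:6])[O:7][C@H:3](c2cccc([N+](=O)[O-])c2)[O:9]1`

`Cl[C:10]([CH:1]=[C:8]=[O:6])=[O:9].O=[N+]([O-])c1cccc([CH:3]=[O:7])c1>>O=[N+]([O-])c1cccc([C@H:3]2[O:9][C:10](Cl)=[CH:1][C:8](=[O:6])[O:7]2)c1`

Taken from left to right as drawn, the one reaction is a [4+2] cycloaddition of an alpha-oxoketene with a carbonyl compound to a 1,3-dioxin-4-one and so is the other.

One group separates the two drawings: the methyl member has a methyl group on C10, and the chloro member has a chlorine atom there. The left-hand side of each reaction holds two molecules. One is the alpha-oxoketene, an open chain in which C10 carries the varied group and a double bond to O9, and is joined through C1 to the ketene carbon C8, which bears O6. The other, the same in both members, is an aromatic aldehyde with a nitro group on the ring; its aldehyde carbon is C3, double-bonded to O7. The right-hand side of each reaction holds one molecule, a six-membered ring running through O9, C10, C1, C8, O7 and C3. Two bonds form in both reactions: O9-C3 forms, and C8-O7 forms. As drawn, no atom loses its link to a neighbour, but three double bonds are gone: C3-O7 drops to a single bond, O9-C10 drops to a single bond, and C1-C8 drops to a single bond. C10-C1 rises to a double bond. The varied group stands directly on C10 on both sides, so it sits on an atom whose bonds change. On the right-hand side, that atom is a ring carbon bonded to O9, one end of the new O9-C3 bond.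

Which member has the lower, that is the more negative, reaction energy is said only for differences above 1.0 kcal/mol; reactants and products keep their gas-phase structures, and the solvent model is applied to these in a single-point calculation; a reaction energy is, for both members, the difference between the separate, relaxed molecules of the two sides, left-hand side subtracted from right-hand side; the four reaction energies are electronic energies, computed at B3LYP-D3(BJ)/def2-SVP.

The methyl member has a reaction energy of -29.6 kcal/mol in the gas phase, the chloro member one of -16.3 kcal/mol; the methyl member's reaction energy is the lower of the two, by 13.3 kcal/mol.

Taken in a conductor-like polarizable continuum model of acetonitrile, the reaction energy is -27.5 kcal/mol in the methyl member's case and -14.3 kcal/mol in the chloro member's; the methyl member's reaction energy is the lower of the two, by 13.2 kcal/mol.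

The chloro member's reaction energy less the methyl member's equals the energy of an exchange on paper, in which the chloro member's reaction runs forwards and the methyl member's backwards.

As the medium changes, the methyl member's reaction energy shifts by +2.1 kcal/mol, the chloro member's by +2.0 kcal/mol; the difference reads +13.3 kcal/mol in the gas phase and +13.2 kcal/mol in the conductor-like model of acetonitrile and so changes by 0.1 kcal/mol.

For this class the count runs over 824 pairs, which draw on 468 reactions: one reaction energy shifts by 1.7 kcal/mol and a pair's difference by 0.5 kcal/mol (median sizes); in eight pairs out of ten the difference changes by 1.1 kcal/mol at most; ranking is possible in the gas phase for 551 pairs: in the conductor-like model of acetonitrile the ranking comes out the same in 502, opposite in 1, too close to call in 48; this pair is part of that count.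

Given a further pair from this class, no correction is applied: the difference in the gas phase is taken over in the conductor-like model of acetonitrile, and eight times out of ten that misses by 1.1 kcal/mol or less; the ranking is kept in 502 of 551 ranked pairs; single reaction energies are shifted at least twice as much, 1.7 kcal/mol against 0.5 kcal/mol in the median; agreement between the two settings is counted; the accuracy of the continuum model is a separate matter.

The rule, applied to this pair, misses by 0.1 kcal/mol, within the 1.1 kcal/mol allowed; and the methyl member keeps the lower reaction energy from the gas phase to the conductor-like model of acetonitrile.

How often such an estimate holds was counted on some computed cases of the class; for further cases it may hold less often.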